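The bonds to be made in `O=C1CC[N+:3](=[CH2:1])[N-:6]1.CCOC(=O)[C:4]#[CH:8]>>CCOC(=O)[C:4]1=[CH:8][N:6]2C(=O)CC[N:3]2[CH2:1]1` are C1-C4 and N6-C8. The step drawn here, read from left to right, is a 1,3-dipolar cycloaddition of an azomethine imine to an alkyne. The azomethine imine `[CH2:1]=[N+:3]1CCC(=O)[N-:6]1` is a five-membered ring of N3, N6, a carbonyl carbon and two methylene carbons. N3 carries the formal positive charge and a double bond to the exocyclic methylene carbon C1, while N6 carries the formal negative charge and is bonded to N3 and to the carbonyl carbon. The alkyne `[CH:8]#[C:4]C(=O)OCC` is terminal: C8 bears one hydrogen, and C4 bears the ethyl ester group. C1-N3 drops to a single bond, and the triple bond C4-C8 becomes a double bond. In the product `CCOC(=O)[C:4]1=[CH:8][N:6]2C(=O)CC[N:3]2[CH2:1]1`, a new five-membered ring of C1, N3, N6, C8 and C4 shares N3 and N6 with the ring of the azomethine imine. N6 is now bonded to N3, C8 and the carbonyl carbon, N3 to N6, C1 and a methylene carbon, and neither nitrogen carries a formal charge as drawn. Each barrier stands above the separated molecules; no structure was relaxed in a solvent model: each such model acts on the gas-phase geometries as they are; the level is B3LYP-D3(BJ)/def2-SVP throughout, and the kind of energy is electronic. The barrier of this step is 5.8 kcal/mol in a conductor-like polarizable continuum model of acetonitrile, 4.6 kcal/mol in the SMD (solvation model based on density) continuum model of acetonitrile; that makes a shift of -1.2 kcal/mol. Looking at all 207 counted steps of this class, the barrier shifts by a median of -0.7 kcal/mol, in eight of ten steps by -1.3 kcal/mol to -0.3 kcal/mol; this step belongs to those counted and lies within that span. For a further step that belongs to this class, take 0.7 kcal/mol off its barrier in the conductor-like model of acetonitrile to estimate the one in the SMD model of acetonitrile, the margin being 0.6 kcal/mol, the span's greatest distance from the median; that margin is on the change of model alone; at 0.6 kcal/mol the margin is over half of the median's 0.7 kcal/mol: the rule says which way the barrier shifts rather than how far. Carried out on this step, the rule gives 5.8 kcal/mol less 0.7 kcal/mol, that is 5.1 kcal/mol, beside 4.6 kcal/mol computed in the SMD model of acetonitrile, and that leaves 0.5 kcal/mol, inside the margin; the barrier in the conductor-like model of acetonitrile, left as it is, lies 1.2 kcal/mol from the value computed in the SMD model of acetonitrile.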